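The bonds we have to deal with are on this drawing, `C[C@@:5]12[N:10]=[N:3][C@@H:9](C(c3cccs3)=[CH:6]1)[N:1]=[N:8]2>>C[c:5]1[n:10][n:3][cH:9]c(-c2cccs2)[cH:6]1.[N:1]#[N:8]`: C5-N8 breaks and N1-C9 breaks, and no new bond forms. Let us read the reactant slowly. C5 carries the methyl group and C9 carries a hydrogen, and these two atoms are the bridgeheads. Three bridges join them: N10 and N3, then C6 and the carbon bearing the thiophene ring, then N8 and N1. Take the bridge of N8 and N1 away and a six-membered ring remains, with the methyl group and the thiophene ring on it, while N8 and N1 leave as dinitrogen. The link N8-N1 is drawn double in the reactant and triple in the product. The step drawn here, read from left to right, is a retro-Diels-Alder loss of dinitrogen from the bicyclic adduct of an azine and an alkyne.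

We have the saddle point and the minima on both sides from an optimisation at B3LYP-D3(BJ)/def2-SVP, and every other level on our board is a single point on those structures. How high does the saddle point stand above the reactant? How far does that number differ from one level to the next? And how much energy comes out once the two products are apart? Energies are given in electronic energy at B3LYP-D3(BJ)/def2-SVP in the gas phase and a barrier is counted from the reactant at its lowest located minimum, unless something else is named.

We take the shifts before the barriers themselves, one level at a time, as the calculation gives them. We begin by exchanging the basis set alone: from B3LYP-D3(BJ)/def2-SVP to B3LYP-D3(BJ)/6-31G(d)//B3LYP-D3(BJ)/def2-SVP the barrier, counted from the reactant at its lowest located minimum, moves by 0.0 kcal/mol: the two values count as about the same; both barriers are in electronic energy in the gas phase. Now a new method enters, and with B3LYP-D3(BJ)/def2-SVP as the reference, M06-2X/6-31G(d)//B3LYP-D3(BJ)/def2-SVP moves the barrier, counted from the reactant at its lowest located minimum, by no more than 0.8 kcal/mol, in electronic energy in the gas phase: the two values count as about the same. We keep that method and exchange the basis set: with B3LYP-D3(BJ)/def2-SVP as the reference, M06-2X/def2-TZVP//B3LYP-D3(BJ)/def2-SVP moves the barrier, counted from the reactant at its lowest located minimum, by no more than 0.5 kcal/mol, in electronic energy in the gas phase: the two values count as about the same. On that same basis set comes another method: with B3LYP-D3(BJ)/def2-SVP as the reference, PBE0-D3(BJ)/def2-TZVP//B3LYP-D3(BJ)/def2-SVP moves the barrier, counted from the reactant at its lowest located minimum, by no more than 1.0 kcal/mol, in electronic energy in the gas phase: the two values count as about the same. The final level goes on the board too: with B3LYP-D3(BJ)/def2-SVP as the reference, ωB97X-D/def2-SVP//B3LYP-D3(BJ)/def2-SVP gives a barrier, counted from the reactant at its lowest located minimum, that is 1.5 kcal/mol higher, in electronic energy in the gas phase.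

With the shifts written down, we turn to the barriers themselves: one set of structures, the saddle point and the minima on both sides as optimised at B3LYP-D3(BJ)/def2-SVP, gives a barrier in electronic energy above the reactant at its lowest located minimum in the gas phase of 1.1 kcal/mol at B3LYP-D3(BJ)/def2-SVP, 1.1 kcal/mol at B3LYP-D3(BJ)/6-31G(d), 1.9 kcal/mol at M06-2X/6-31G(d), 1.6 kcal/mol at M06-2X/def2-TZVP, 2.1 kcal/mol at PBE0-D3(BJ)/def2-TZVP and 2.6 kcal/mol at ωB97X-D/def2-SVP.

Now the other end of the path, the reactant against the two products apart from each other. The calculation gives a reaction energy of -58.9 kcal/mol at B3LYP-D3(BJ)/def2-SVP in the gas phase, in electronic energy, between the separate, relaxed molecules of the two sides. Beside it we write a reaction energy of -57.1 kcal/mol at B3LYP-D3(BJ)/6-31G(d)//B3LYP-D3(BJ)/def2-SVP in the gas phase, in electronic energy, between the separate, relaxed molecules of the two sides. Next on the board stands a reaction energy of -58.4 kcal/mol at M06-2X/6-31G(d)//B3LYP-D3(BJ)/def2-SVP in the gas phase, in electronic energy, between the separate, relaxed molecules of the two sides. Then comes a reaction energy of -62.9 kcal/mol at M06-2X/def2-TZVP//B3LYP-D3(BJ)/def2-SVP in the gas phase, in electronic energy, between the separate, relaxed molecules of the two sides. We add a reaction energy of -53.6 kcal/mol at PBE0-D3(BJ)/def2-TZVP//B3LYP-D3(BJ)/def2-SVP in the gas phase, in electronic energy, between the separate, relaxed molecules of the two sides. The final entry is a reaction energy of -58.9 kcal/mol at ωB97X-D/def2-SVP//B3LYP-D3(BJ)/def2-SVP in the gas phase, in electronic energy, between the separate, relaxed molecules of the two sides.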